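What can be read off the drawing before anything is computed? The reaction is `CS/[CH:7]=[CH:4]/[CH:6]=[CH2:9].c1cc(C[CH:1]=[O:3])ccn1>>CS[C@@H:7]1[CH:4]=[CH:6][CH2:9][O:3][C@@H:1]1Cc1ccncc1`. C7, one end of the diene, carries the methylthio group. C1, the carbonyl carbon, carries a methylene, and that methylene carries the ring. C9 is a plain methylene end, and O3 is the carbonyl oxygen. C7-C1 and C9-O3 form, and a six-membered ring closes.

The aldehyde drawn here is the 4-pyridyl member, `[O:3]=[CH:1]Cc1ccncc1`. The other member has a 2-furyl group in the same place, `[O:3]=[CH:1]Cc1ccco1`, and meets the same diene, `C=C/C=C/SC`. The change touches no atom that gains a bond: the methylene stands between the ring and C1.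

What should so remote a ring do to the barrier? The forecaster reasoned that the filled orbital of the diene meets the empty orbital of the carbonyl. It reasoned that a more electrophilic aldehyde should have a lower barrier. The forecaster expected the pyridine nitrogen to pull density through the methylene and out of the carbonyl carbon. It expected no such pull from the 2-furyl group. The forecaster judged that the saturated methylene would damp the effect. The forecaster concluded that the 4-pyridyl member would have the lower barrier, by a damped margin.

Unless the sentence names something else, read every energy as electronic energy at ωB97M-V/def2-TZVP on geometries from B3LYP-D3(BJ)/def2-SVP in the gas phase and every barrier as measured from the separated molecules. On the direction, the blind forecast that the 4-pyridyl member would have the lower barrier holds: the barrier in electronic energy above the separated molecules at ωB97M-V/def2-TZVP//B3LYP-D3(BJ)/def2-SVP in the gas phase for the 2-furyl member, 25.3 kcal/mol, is higher than that for the 4-pyridyl member, 23.7 kcal/mol. The blind forecast of 1.2 kcal/mol for the gap by which the 4-pyridyl member would lie below the other, both barriers taken in electronic energy above the separated molecules at ωB97M-V/def2-TZVP//B3LYP-D3(BJ)/def2-SVP in the gas phase, came out 0.4 kcal/mol too small, which counts as a hit. Written from one member to the other, the barrier in electronic energy above the separated molecules at ωB97M-V/def2-TZVP//B3LYP-D3(BJ)/def2-SVP in the gas phase of the 4-pyridyl member lies 1.6 kcal/mol below that of the 2-furyl member.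

What has to be known next is the transition state of each member, where the reacting atoms form a ring of six atoms, endo. How long is C7-C1 there, at the end that bears the changed group, and how long is C9-O3 at the other end? How far has each bond come, and how evenly? The bond orders are of Wiberg's kind, in the IAO basis, at B3LYP-D3(BJ)/def2-SVP. Member against member, the two members are about the same in the C7-C1 distance, the C9-O3 distance, the mean share of their change in bond order that the two forming bonds have made and the synchronicity, all at the transition state. As for the position along the path, the transition state is central in both members.

And where does the step end? In the calculation, the reaction energy in electronic energy between the separate, relaxed molecules of the two sides at ωB97M-V/def2-TZVP//B3LYP-D3(BJ)/def2-SVP in the gas phase for the 2-furyl member, -28.6 kcal/mol, and that for the 4-pyridyl member, -28.9 kcal/mol, are about the same.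

One doubt remains: how far does the pair of barriers hang on the method behind the energies? The barrier in electronic energy above the separated molecules at B3LYP-D3(BJ)/def2-SVP in the gas phase for the 4-pyridyl member, 16.8 kcal/mol, is lower than that for the 2-furyl member, 19.9 kcal/mol.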